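Notes to self, structures first. Partner A is `[S-:5][N+:8]#[C:2]c1ccc(Cl)cc1`, which bears C2, S5 and N8, and partner B is `[CH:7]#[C:3]OC`, which bears C3 and C7. C2 carries a chlorophenyl ring, with the chlorine para to the attachment point, and is triple-bonded to N8. N8 carries the formal plus charge and is bonded to S5, which carries the formal minus charge. On the other molecule, C3 bears a methoxy group through its oxygen, and C7 bears one hydrogen. The whole change as drawn: `Clc1ccc([C:2]#[N+:8][S-:5])cc1.CO[C:3]#[CH:7]>>CO[c:3]1[c:2](-c2ccc(Cl)cc2)[n:8][s:5][cH:7]1`. As drawn, from left to right, this step is a 1,3-dipolar cycloaddition of a nitrile sulfide to an alkyne.

The product holds a five-membered ring. Two bonds form to make it: C2-C3, joining the methoxy-bearing carbon to the aryl-bearing carbon, and S5-C7, joining sulfur to the hydrogen-bearing carbon. C2-N8 and C3-C7 are drawn triple on the left and as ring bonds on the right. Open questions: how far have the two new bonds come, and is either one further along? Which partner gives electrons? What does bending each partner cost? How high is the climb, and where does the step end?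

Geometry comes first. The optimised structure has C2-C3 at 2.31 Å and S5-C7 at 2.75 Å at the transition state. The two lengths to set beside these are C2-C3 at 1.45 Å at the product end of the path and S5-C7 at 1.72 Å.

Now the bonding. Bond orders are Wiberg bond orders in the IAO basis and charges are IAO charges, at B3LYP-D3(BJ)/def2-SVP. The calculation has a C2-C3 bond order of 0.22 at the transition state and an S5-C7 bond order of 0.23. The two old multiple bonds stand at a C2-N8 bond order of 2.15 and a C3-C7 bond order of 2.50. On average the two forming bonds stand at 19% of their change in bond order. Is either new bond further along? At the transition state, S5-C7 and C2-C3 are about equally far along. Placing this point on the path: the saddle point is early, and the path runs in one stage. The optimised structure also has a single imaginary frequency of 379i cm-1, and C2-C3 makes up 79% of the stretching of the two forming bonds in the imaginary mode.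

Which partner gives electrons? Partner A has given up 0.06 e of charge at the transition state, and partner B has taken up 0.06 e of charge at the transition state. On the sulfur, the calculation has -0.09 e on S5 at the reactant end of the path, then 0.05 e on S5 at the transition state.

Energies now. Barriers are counted from the separated molecules; unless something else is named they are given in free energy (harmonic, 1 M), in the gas phase, at ωB97M-V/def2-TZVP//B3LYP-D3(BJ)/def2-SVP. How high is the climb? The computed answer is a 22.1 kcal/mol barrier in free energy (harmonic, 1 M) above the separated molecules at ωB97M-V/def2-TZVP//B3LYP-D3(BJ)/def2-SVP in the gas phase.

What does it cost, in electronic energy, to bend each partner into shape? The electronic distortion energy of partner B at B3LYP-D3(BJ)/def2-SVP in the gas phase, 9.1 kcal/mol, is smaller than that of partner A, 13.1 kcal/mol. Set against the attraction between the bent partners, the 13.1 kcal/mol of electronic energy to distort partner A, the 9.1 kcal/mol of electronic energy to distort partner B and the electronic interaction energy of -14.3 kcal/mol between them add up to the barrier of 7.9 kcal/mol in electronic energy above the separated molecules at B3LYP-D3(BJ)/def2-SVP in the gas phase.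

Where does the step end? It closes with a -77.3 kcal/mol reaction energy in free energy (harmonic, 1 M) between the separate, relaxed molecules of the two sides at ωB97M-V/def2-TZVP//B3LYP-D3(BJ)/def2-SVP in the gas phase.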